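`C[C:6]#[N+:3][CH2-:1].CS[C:8](C)=[CH2:5]`

Bonds to make and break, for my notes: C6-C8 and C1-C5 are the new ones in `C[C:6]#[N+:3][CH2-:1].CS[C:8](C)=[CH2:5]>>CS[C@:8]1(C)[C:6](C)=[N:3][CH2:1][CH2:5]1`. As drawn, from left to right, this step is a 1,3-dipolar cycloaddition of a nitrile ylide to an alkene. The left side has two molecules. The nitrile ylide is `[CH2-:1][N+:3]#[C:6]C`: C1 is a methylene end with the formal minus charge, N3 carries the formal plus charge, and C6 is triply bonded to N3 and bears a methyl group. The alkene is `[CH2:5]=[C:8](C)SC`: C5 is its methylene end, and C8 carries a methyl group and a methylthio group. C8-C5 drops to a single bond. The right side is one molecule, `CS[C@@:8]1(C)[CH2:5][CH2:1][N:3]=[C:6]1C`. It is a five-membered ring with one nitrogen in it, and both formal charges are gone. In this ring, C6 is double-bonded to N3 and C1 and C5 are methylene carbons. C8 is drawn as a stereocentre.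

The comparison is of electronic energies in the gas phase; the geometries come from B3LYP-D3(BJ)/def2-SVP and stay the same at both levels; each reaction energy is taken between the separate, relaxed molecules of the two sides. The reaction energy of this step is -72.7 kcal/mol at B3LYP-D3(BJ)/def2-SVP, -67.0 kcal/mol at B3LYP-D3(BJ)/def2-TZVP: a shift of +5.7 kcal/mol. For this class (262 counted steps), the shift has its median at +4.9 kcal/mol; +4.1 kcal/mol to +5.8 kcal/mol holds eight of ten; this step, one of those counted, lies inside that span. On a further step of the class, the estimate of the reaction energy at B3LYP-D3(BJ)/def2-TZVP is the value at B3LYP-D3(BJ)/def2-SVP plus 4.9 kcal/mol, with a margin of 0.9 kcal/mol, as far as that span reaches from the median; such a margin covers the move from one level to the other and says nothing of the error left at the second. On this step: -72.7 kcal/mol plus 4.9 kcal/mol gives -67.8 kcal/mol, where B3LYP-D3(BJ)/def2-TZVP gives -67.0 kcal/mol, a gap of 0.8 kcal/mol, inside the margin. B3LYP-D3(BJ)/def2-TZVP puts this step's reaction energy too high: on the same geometries ωB97M-V/def2-TZVP gives -78.6 kcal/mol.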